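`C/[N:9]=[N:8]/[N:4]=[C:10](\N)O>>C[N:9]1[N:8]=[N:4][C:10]1(N)O` is the first reaction, and `[H]/N=C(C=C)\[NH+:2]=[C-:1]/[CH3:12]>>[H]/N=C(/C=C)[NH:2][CH:1]=[CH2:12]` is the second reaction. Each drawing shows one molecule that rearranges into one other molecule, with no reagent and no partner, and the two drawings share no molecule.

Turn to the first reaction. What goes in is `C/[N:9]=[N:8]/[N:4]=[C:10](\N)O`, an open chain. Read it from the left: a methyl group sits on N9, N9 is double-bonded to N8, N8 is single-bonded to N4, and N4 is double-bonded to C10. C10 is the end of the chain and carries two groups, an amino group and a hydroxyl group. That makes three nitrogens in a row and then a carbon, with two double bonds and one single bond between them. No atom bears a formal charge.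

What comes out is `C[N:9]1[N:8]=[N:4][C:10]1(N)O`. The two ends of the four-atom stretch have met. C10-N9 forms, and it is the one new bond of this drawing. Nothing in the drawing breaks outright. The other three bonds of the stretch keep their atoms joined and change their order. C10-N4 drops to a single bond. N8-N4 rises to a double bond. N8-N9 drops to a single bond. The product holds a four-membered ring, made of three nitrogens and one carbon. The methyl group still sits on N9, which now has three single bonds. C10 still carries the amino group and the hydroxyl group, and it now has four single bonds, two of them to ring nitrogens. Two double bonds go in and one comes out. At the transition state the reacting atoms form a ring of four atoms. How high is the climb to that point, and what does each kind of energy make of it?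

All barriers here stand at ωB97M-V/def2-TZVP on geometries from B3LYP-D3(BJ)/def2-SVP in the gas phase; each barrier is counted from the minimum at the reactant end of the path. Temperature 298.15 K; zero-point and thermal terms from the frequencies at B3LYP-D3(BJ)/def2-SVP. The first reaction's barrier in kcal/mol: electronic energy 30.5; with zero-point energy 29.5; enthalpy 29.4; free energy (harmonic, 1 atm) 29.6; free energy (low modes after Grimme, 1 M) 29.7.

Now the second reaction. What goes in is `[H]/N=C(C=C)\[NH+:2]=[C-:1]/[CH3:12]`. At one end stands a nitrogen with one hydrogen, double-bonded to a carbon. That carbon also carries a vinyl group and N2. N2 has a hydrogen of its own and a positive formal charge, and it is double-bonded to C1. C1 bears a negative formal charge and has just two neighbours, N2 and C12. C12 is a methyl carbon, and H12 is one of its hydrogens. The molecule is neutral overall, with plus and minus drawn on adjacent atoms.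

What comes out is `[H]/N=C(/C=C)[NH:2][CH:1]=[CH2:12]`. H12 has moved from the methyl carbon to the carbon next door. C12-H12 breaks. C1-H12 forms. N2-C1 drops to a single bond. C1-C12 rises to a double bond. Both formal charges are gone. N2 is now a plain nitrogen with one hydrogen and two single bonds to carbon. C12 has become a terminal methylene end. The product thus has a new vinyl group on nitrogen beside the old vinyl group on carbon, and the carbon-nitrogen double bond at the other end of the molecule is still there. No ring appears in the product. At the transition state three of the four named atoms form a ring, and a bond that changes lies outside it. How high is this climb in the same five kinds of energy?

The second reaction's barrier in kcal/mol: electronic energy 26.9; with zero-point energy 24.8; enthalpy 24.5; free energy (harmonic, 1 atm) 25.2; free energy (low modes after Grimme, 1 M) 25.1.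

Set side by side, one or more of the bonds that form or break in the second reaction end at a hydrogen atom, in the first reaction none does; both start from one molecule and end as one. The drawings show other differences too. One product has a ring and the other is an open chain. One starting molecule is drawn without charges and the other with a plus and a minus. One carries a hydroxyl group and an amino group, the other a vinyl group. Alike are the chains built of nitrogen and carbon with double bonds that shift along them.

Which step from one kind of energy to the next moves each barrier, and by how much? On the zero-point term, zero-point energy shifts the second reaction's barrier by -2.1 kcal/mol and the first reaction's by -1.0 kcal/mol; 1.1 kcal/mol lies between the two steps, and the lower one is the second reaction's. Across all the steps from one kind of energy to the next, the largest single step in size is the same in both reactions, zero-point energy: -1.0 kcal/mol in the first, -2.1 kcal/mol in the second. How do these two zero-point steps stand among other reactions of their kinds? Held against many other computed reactions, -1.0 kcal/mol is the first reaction's zero-point step; the 4,114 computed reactions from one molecule with no hydrogen among the atoms whose bonds form or break have a median of -1.8 kcal/mol, with the first tenth at -3.3 kcal/mol and the last at -0.8 kcal/mol: it lies between the two tenths. Among the 2,905 computed reactions from one molecule with a hydrogen among the atoms whose bonds form or break the zero-point step has a median of -3.7 kcal/mol and its first and last tenth at -5.5 kcal/mol and -2.6 kcal/mol: the second reaction's, -2.1 kcal/mol, lies above the last. What does the change of standard state do?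

Moving the standard state from 1 atm to 1 M leaves both free-energy barriers as they are: in each reaction one species goes in and one saddle point comes out. For the two barriers side by side, in electronic energy the first reaction's barrier is the higher by 3.6 kcal/mol, in free energy (low modes after Grimme, 1 M) by 4.6 kcal/mol: the gap has grown by 1.0 kcal/mol. On the zero-point term once again, the zero-point step is the lower where a hydrogen is among the atoms whose bonds form or break, as in 82 of 100 pairs of this kind.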